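`C[S@@:4](=[O:2])[C@:7]1(c2c(F)c(F)c(F)c(F)c2F)CC[CH2:9]1>>C[S:4][OH:2].Fc1c(F)c(F)c([C:7]2=[CH:9]CC2)c(F)c1F`

`C[S@:4](=[O:2])[C@:7]1(C2CCCC2)CC[CH2:9]1>>C[S:4][OH:2].C1CCC([C:7]2=[CH:9]CC2)C1`

As drawn, from left to right, either reaction is a sulfoxide syn elimination.

The single change between the two structures is the group on C7: the pentafluorophenyl member bears a pentafluorophenyl group at this carbon, the cyclopentyl member a cyclopentyl group. The pentafluorophenyl group is a benzene ring with a fluorine atom on each of its five free carbons; the cyclopentyl group is a saturated ring of five carbons. Each reactant contains a four-membered carbocycle. In both members, S4 carries a methyl group and O2 and is joined to the ring atom C7. C9, a ring methylene carbon next to C7, bears H9. The two remaining ring carbons are methylene groups that stand apart from the bonds that change. In both members, H9-O2 forms, H9-C9 breaks, C7-S4 breaks, and C9-C7 rises to a double bond. The sulfur-oxygen bond is drawn double in the reactant and single in the product. The varied group is attached directly to C7, an atom that loses its bond to S4, and the bond that joins the group to C7 is the same on both sides of the drawing. Both members give methanesulfenic acid, in which S4 keeps its methyl group and O2 bears the former H9. The second product is a cyclobutene carrying the varied group on its alkene carbon C7: pentafluorophenylcyclobutene from the pentafluorophenyl member, cyclopentylcyclobutene from the cyclopentyl member.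

Gaps of 1.0 kcal/mol or less are left uncalled; one set of geometries, from the gas phase, serves both media; the barriers are given in electronic energy, all of them at B3LYP-D3(BJ)/def2-SVP; either member's barrier starts from the reactant at its lowest located minimum. The barriers in the gas phase are 23.5 kcal/mol for the pentafluorophenyl member and 26.3 kcal/mol for the cyclopentyl member: the two lie 2.8 kcal/mol apart, and the pentafluorophenyl member has the lower barrier. In a conductor-like polarizable continuum model of acetonitrile the calculation gives 25.3 kcal/mol for the pentafluorophenyl member and 28.6 kcal/mol for the cyclopentyl member; between the two lies a gap of 3.3 kcal/mol, the pentafluorophenyl member being the lower. Going from the gas phase to the conductor-like model of acetonitrile, the barrier of the pentafluorophenyl member moves by +1.8 kcal/mol, that of the cyclopentyl member by +2.3 kcal/mol; the gap, the cyclopentyl member's barrier less the pentafluorophenyl member's, goes from +2.8 kcal/mol to +3.3 kcal/mol: a move of 0.5 kcal/mol. Among 74 counted pairs that 69 reactions of the class form, a single barrier moves by a median of 1.8 kcal/mol, the gap of a pair by a median of 0.5 kcal/mol, signs left aside; eight of ten gaps stay within 1.5 kcal/mol; where the gap is called in the gas phase, in 59 pairs, the order holds in the conductor-like model of acetonitrile in 53, turns in 2 and is too close to call in 4; this pair is one of those counted. As for a further pair of this class, the gap in the conductor-like model of acetonitrile is estimated as the gap in the gas phase, plus or minus 1.5 kcal/mol in eight cases of ten; a single barrier is another matter: its median move, 1.8 kcal/mol, is at least twice the gap's, 0.5 kcal/mol; none of these numbers says how accurate the continuum model is. This pair's gap moves by 0.5 kcal/mol, within the allowance of 1.5 kcal/mol; the pentafluorophenyl member has the lower barrier in the gas phase and in the conductor-like model of acetonitrile alike: the order holds.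

How often such an estimate holds was counted on some computed cases of the class; for further cases it may hold less often.

With the geometries unchanged, a better level, ωB97M-V/def2-TZVP, gives gas-phase barriers of 38.0 kcal/mol for the pentafluorophenyl member and 38.6 kcal/mol for the cyclopentyl member. By those values the two barriers are too close to rank.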